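In `C[C:7]#[N+:4][CH2-:1].COc1cccc([C:2]#[C:9]C)c1>>COc1cccc([C:2]2=[C:9](C)[C:7](C)=[N:4][CH2:1]2)c1`, the bonds to be made are C7-C9 and C1-C2, and no bond has to be broken. As drawn, from left to right, this step is a 1,3-dipolar cycloaddition of a nitrile ylide to an alkyne. The left side holds two molecules. In the ylide `[CH2-:1][N+:4]#[C:7]C`, N4 stands between C7 and C1; it bears the formal positive charge and is joined to C7 by a triple bond and to C1 by a single bond. C1 is a methylene carbon with the formal negative charge, and C7 carries a methyl group. The alkyne `C[C:9]#[C:2]c1cccc(OC)c1` has its triple bond between C2 and C9. C9 carries a methyl group, and C2 carries a phenyl ring with a methoxy group meta to the ring carbon attached to C2. The right side is one molecule, `COc1cccc([C:2]2=[C:9](C)[C:7](C)=[N:4][CH2:1]2)c1`. Its ring has five members, four carbons and one nitrogen, and the molecule bears no formal charge. Two pairings of the ylide's ends with the alkyne's carbons exist; the one drawn joins C1, the methylene end, to C2, which bears the phenyl ring, and C7 to C9, placing the two methyl groups on adjacent ring carbons. C9-C2, a triple bond in the alkyne, is a double bond in the product. The carbon-nitrogen triple bond of the ylide is a double bond in the product as well. C1 is the one ring carbon that carries hydrogen, and N4 carries none. A reaction energy is the difference between the separate, relaxed molecules of the two sides; one set of geometries, optimised at B3LYP-D3(BJ)/def2-SVP, serves both levels; the comparison is of electronic energies in the gas phase. The reaction energy of this step is -81.8 kcal/mol at B3LYP/def2-SVP, -90.9 kcal/mol at B3LYP-D3(BJ)/def2-SVP: a shift of -9.1 kcal/mol. For this class (296 counted steps), the shift has its median at -7.3 kcal/mol; -9.4 kcal/mol to -5.8 kcal/mol holds eight of ten; this step is among those counted and lies inside that span. As to a further step of the class, take 7.3 kcal/mol off its reaction energy at B3LYP/def2-SVP to estimate the one at B3LYP-D3(BJ)/def2-SVP, with a margin of 2.1 kcal/mol, that span's farthest reach from its median; the margin is on the shift between the two levels alone, not on how accurate either level is. On this step: -81.8 kcal/mol less 7.3 kcal/mol gives -89.1 kcal/mol, against -90.9 kcal/mol at B3LYP-D3(BJ)/def2-SVP, a gap of 1.8 kcal/mol, inside the margin.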